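How high is the barrier of the step below, and how does the quoted number vary with the kind of energy, the level and the medium?

In `C[CH2:8][OH:3].N#Cc1ccc(C[CH:9]=[O:1])cc1>>C[CH:8]=[O:3].N#Cc1ccc(C[CH2:9][OH:1])cc1`, C8 carries a methyl group, the hydrogen H8 and the hydroxyl oxygen O3 with its hydrogen H3. C9 is the carbon of an aldehyde group with the oxygen O1, and a methylene group links it to a benzene ring that bears a cyano group. H8-C9 and H3-O1 form, H8-C8 and O3-H3 break, C8-O3 rises to a double bond, and C9-O1 drops to a single bond. The step drawn here, read from left to right, is an uncatalysed transfer of two hydrogens from an alcohol to a carbonyl group.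

The forecaster reasoned that H8 would move to C9 as a hydride-like unit and that H3 would move to O1 as a proton in one concerted event. It reasoned that a cyclic double shift with no metal or Lewis acid would be costly. The forecaster expected the cyano group to lower the barrier slightly, but the methylene spacer should dampen the effect. The forecaster reasoned that each side holds one primary alcohol and one aldehyde, so the exchange should be close to thermoneutral. It reasoned that the carbonyl at C9 would be the slightly less stabilised one, so the step should run slightly downhill.

The level is ωB97M-V/def2-TZVP//B3LYP-D3(BJ)/def2-SVP in the gas phase, the energies are given in electronic energy and a barrier is counted from the separated molecules, unless something else is named. The calculation gives a 27.2 kcal/mol barrier in electronic energy above the separated molecules at ωB97M-V/def2-TZVP//B3LYP-D3(BJ)/def2-SVP in the gas phase. The blind forecast of 41.0 kcal/mol for the barrier in electronic energy above the separated molecules at ωB97M-V/def2-TZVP//B3LYP-D3(BJ)/def2-SVP in the gas phase lies 13.8 kcal/mol over the calculated value.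

The kinds of energy come next, and the first stop is a 24.6 kcal/mol barrier in electronic energy with zero-point energy above the separated molecules at ωB97M-V/def2-TZVP//B3LYP-D3(BJ)/def2-SVP in the gas phase. Then comes a 23.7 kcal/mol barrier in enthalpy above the separated molecules at ωB97M-V/def2-TZVP//B3LYP-D3(BJ)/def2-SVP in the gas phase. The activation quantity that fixes a rate is the height of a saddle point at a given temperature and standard state. The first value of this kind is a 37.0 kcal/mol barrier in free energy (harmonic, 1 atm) above the separated molecules at ωB97M-V/def2-TZVP//B3LYP-D3(BJ)/def2-SVP in the gas phase. A different treatment of the low modes yields a 37.8 kcal/mol barrier in free energy (low modes after Grimme, 1 atm) above the separated molecules at ωB97M-V/def2-TZVP//B3LYP-D3(BJ)/def2-SVP in the gas phase. The change of standard state brings a 35.1 kcal/mol barrier in free energy (harmonic, 1 M) above the separated molecules at ωB97M-V/def2-TZVP//B3LYP-D3(BJ)/def2-SVP in the gas phase. The same change with the second treatment of the low modes brings a 35.9 kcal/mol barrier in free energy (low modes after Grimme, 1 M) above the separated molecules at ωB97M-V/def2-TZVP//B3LYP-D3(BJ)/def2-SVP in the gas phase.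

Now the same geometries under other functionals and basis sets: the barrier in electronic energy above the separated molecules in the gas phase, always with the saddle point and the minima on both sides as optimised at B3LYP-D3(BJ)/def2-SVP, comes to 18.8 kcal/mol at B3LYP-D3(BJ)/def2-SVP, 22.9 kcal/mol at B3LYP-D3(BJ)/def2-TZVP, 19.6 kcal/mol at PBE0-D3(BJ)/def2-TZVP and 27.2 kcal/mol at ωB97M-V/def2-TZVP. Set against the level of the geometries, from B3LYP-D3(BJ)/def2-SVP to B3LYP-D3(BJ)/def2-TZVP//B3LYP-D3(BJ)/def2-SVP the barrier, counted from the separated molecules, rises by 4.1 kcal/mol; both barriers are in electronic energy in the gas phase. In the second comparison, from B3LYP-D3(BJ)/def2-SVP to PBE0-D3(BJ)/def2-TZVP//B3LYP-D3(BJ)/def2-SVP the barrier, counted from the separated molecules, moves by 0.8 kcal/mol: the two values count as about the same; both barriers are in electronic energy in the gas phase.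

The continuum models come last, and going from the gas phase to a conductor-like polarizable continuum model of acetonitrile at B3LYP-D3(BJ)/def2-SVP, in electronic energy, raises the barrier, counted from the separated molecules, by 2.5 kcal/mol. With the second model of that solvent, going from the gas phase to the SMD (solvation model based on density) continuum model of acetonitrile at B3LYP-D3(BJ)/def2-SVP, in electronic energy, raises the barrier, counted from the separated molecules, by 1.5 kcal/mol. For the other solvent, going from the gas phase to a conductor-like polarizable continuum model of toluene at B3LYP-D3(BJ)/def2-SVP, in electronic energy, raises the barrier, counted from the separated molecules, by 1.4 kcal/mol. Finally, going from the gas phase to the SMD (solvation model based on density) continuum model of toluene at B3LYP-D3(BJ)/def2-SVP, in electronic energy, moves the barrier, counted from the separated molecules, by 0.9 kcal/mol: the two values count as about the same.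

The step has a reaction energy of -2.4 kcal/mol in electronic energy between the minima at the two ends of the path at ωB97M-V/def2-TZVP//B3LYP-D3(BJ)/def2-SVP in the gas phase. It also has a reaction energy of -2.6 kcal/mol in electronic energy between the minima at the two ends of the path at B3LYP-D3(BJ)/def2-SVP in the gas phase. The calculation adds a reaction energy of -2.9 kcal/mol in electronic energy between the separate, relaxed molecules of the two sides at ωB97M-V/def2-TZVP//B3LYP-D3(BJ)/def2-SVP in the gas phase. The blind forecast of -1.5 kcal/mol for the reaction energy in electronic energy between the separate, relaxed molecules of the two sides at ωB97M-V/def2-TZVP//B3LYP-D3(BJ)/def2-SVP in the gas phase lies 1.4 kcal/mol over the calculated value and counts as a hit.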